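`C/[N+:3]([CH2-:4])=[CH:1]/C#N.CO[CH:6]=[CH2:9]>>CO[C@H:6]1[CH2:4][N:3](C)[C@H:1](C#N)[CH2:9]1`

`C/[N+:3]([CH2-:4])=[CH:1]/C#N.C[CH:6]=[CH2:9]>>C[N:3]1[CH2:4][C@@H:6](C)[CH2:9][C@@H:1]1C#N`

The two reactions shown share their class: either one, taken from left to right as drawn, is a 1,3-dipolar cycloaddition of an azomethine ylide to an alkene.

Same in both members: the left-hand side holds the azomethine ylide, with N3 drawn positive between C1, which bears the cyano group, and C4, a methylene end drawn negative. Beside the ylide stands an alkene, whose double bond joins C6 to C9, a bare methylene end. The right-hand side of each member is one neutral molecule, with a saturated five-membered ring of N3, C1, C9, C6 and C4.

Two bonds form, each between a ylide carbon and an alkene carbon: C1-C9 is a new bond, and C4-C6 is a new bond. C9-C6 drops to a single bond. The ylide's carbon-nitrogen double bond is gone too, and so are the drawn charges.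

The one changed group sits on C6: the methoxy member has a methoxy group there, attached through its oxygen, and the methyl member has a methyl group. On both sides it stands directly on C6, an atom whose bonds change. On the right, C6 has C4 and C9 as ring neighbours, while C1 and N3 stand two bonds from C6.

A difference of 1.0 kcal/mol or less is too close to call; above that, the lower reaction energy is the more negative or less positive one; only the kind of energy changes; level and medium stay B3LYP-D3(BJ)/def2-SVP and the gas phase; the four numbers rest on the structures optimised at B3LYP-D3(BJ)/def2-SVP, on which the harmonic frequencies are computed at the same level; right-hand side less left-hand side, taken between the separate, relaxed molecules of the two sides: that is either member's reaction energy; the zero-point-corrected energy of a molecule is its electronic energy together with what its harmonic vibrations hold at absolute zero.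

In electronic energy the methoxy member shows a reaction energy of -52.9 kcal/mol, the methyl member one of -56.6 kcal/mol; the methyl member's reaction energy is the lower of the two, by 3.7 kcal/mol.

In the zero-point-corrected energy, -48.1 kcal/mol is computed as the reaction energy of the methoxy member, -51.2 kcal/mol as that of the methyl member; the methyl member's reaction energy is the lower of the two, by 3.1 kcal/mol.

The methyl member's reaction energy less the methoxy member's equals the energy of an exchange on paper, in which the methyl member's reaction runs forwards and the methoxy member's backwards.

On going from electronic energy to the zero-point-corrected energy the reaction energy of the methoxy member shifts by +4.8 kcal/mol, the one of the methyl member by +5.4 kcal/mol; the difference between the two changes by 0.6 kcal/mol, from -3.7 kcal/mol to -3.1 kcal/mol.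

In this class, where 603 pairs of 487 reactions are counted, this change of the kind of energy shifts a reaction energy by 5.3 kcal/mol and the difference within a pair by 0.3 kcal/mol, median sizes; in eight pairs out of ten the difference changes by at most 0.7 kcal/mol; a lower member is named in electronic energy in 488 pairs; in the zero-point-corrected energy that member stays lower in 478, gives way in none, and the call is too close in 10; this pair is one of the pairs counted for the class.

On a further pair from this class, carry the difference in electronic energy over unchanged; eight times out of ten the difference in the zero-point-corrected energy lies within 0.7 kcal/mol of that; the ranking is kept in 478 of 488 ranked pairs; a difference changes by 0.3 kcal/mol in the median, a reaction energy on its own shifts by 5.3 kcal/mol: at least twice as much; what is measured is the change of the kind of energy, not the error of the harmonic treatment.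

Carried over unchanged, this pair's difference would be off by 0.6 kcal/mol, within the 0.7 kcal/mol allowed; and the methyl member keeps the lower reaction energy from electronic energy to the zero-point-corrected energy.

How often such an estimate holds was counted on some computed cases of the class; for further cases it may hold less often.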